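We begin with the ring in which the bonds change, and to see it we write the step on the board: `CC(=O)O/[CH:7]=[CH:4]/[CH:3]=[CH2:5].C[C:1](C(=O)C(F)(F)F)=[CH2:6]>>CC(=O)O[C@H:7]1[CH:4]=[CH:3][CH2:5][CH2:6][C@@:1]1(C)C(=O)C(F)(F)F`. The step drawn here, read from left to right, is a Diels-Alder reaction. At the saddle point the reacting atoms form a ring of six atoms: C7, C4, C3, C5, C6 and C1.

Let us walk around that ring. On the left of the arrow, C4-C7 and C5-C3 are the drawn double bonds of the four-carbon chain, and C7 bears the acetoxy group. In the partner, C6-C1 is the drawn double bond, and C1 bears a methyl group and the trifluoroacetyl group. C5-C6 forms and C7-C1 forms. C4-C7 drops to a single bond, C5-C3 drops to a single bond, C6-C1 drops to a single bond, and C3-C4 rises to a double bond. In the product, C7 and C1 are neighbours in a six-membered ring. The saddle point we have in hand is endo, with the trifluoroacetyl group as the reference group, and s-cis.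

The saddle point and the minima on both sides were optimised at B3LYP-D3(BJ)/def2-SVP. B3LYP/6-31G(d) and M06-2X/6-31G(d) enter as single points on those structures. What barrier does each level assign to this one saddle point? What reaction energy? And how far apart do the barriers lie?

The level is B3LYP-D3(BJ)/def2-SVP in the gas phase, the energies are given in electronic energy and a barrier is counted from the separated molecules, unless something else is named. We start the column on the board with a barrier that comes to 4.1 kcal/mol above the separated molecules, in electronic energy at B3LYP-D3(BJ)/def2-SVP in the gas phase. Beneath it we write a barrier that comes to 15.9 kcal/mol above the separated molecules, in electronic energy at B3LYP/6-31G(d)//B3LYP-D3(BJ)/def2-SVP in the gas phase. The third entry is a barrier that comes to 8.0 kcal/mol above the separated molecules, in electronic energy at M06-2X/6-31G(d)//B3LYP-D3(BJ)/def2-SVP in the gas phase.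

Now the reaction energies, in a column of their own. We start with a reaction energy that comes to -41.1 kcal/mol between the separate, relaxed molecules of the two sides, in electronic energy at B3LYP-D3(BJ)/def2-SVP in the gas phase. Beneath it stands a reaction energy that comes to -28.4 kcal/mol between the separate, relaxed molecules of the two sides, in electronic energy at B3LYP/6-31G(d)//B3LYP-D3(BJ)/def2-SVP in the gas phase. The third entry is a reaction energy that comes to -48.5 kcal/mol between the separate, relaxed molecules of the two sides, in electronic energy at M06-2X/6-31G(d)//B3LYP-D3(BJ)/def2-SVP in the gas phase.

We go back to the barriers and measure each single point against the level of the structures. From B3LYP-D3(BJ)/def2-SVP to B3LYP/6-31G(d)//B3LYP-D3(BJ)/def2-SVP the barrier, counted from the separated molecules, rises by 11.8 kcal/mol; both barriers are in electronic energy in the gas phase. For the other single point, from B3LYP-D3(BJ)/def2-SVP to M06-2X/6-31G(d)//B3LYP-D3(BJ)/def2-SVP the barrier, counted from the separated molecules, rises by 3.9 kcal/mol; both barriers are in electronic energy in the gas phase.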